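In the reaction `c1c(CC)oc2cc(ccc2c1=O)Sc1n[c:7](ccc1)[Cl:6].[O-:2][c:1]1ccccc1>>c1(=O)c2ccc(Sc3n[c:7]([O:2][c:1]4ccccc4)ccc3)cc2oc(CC)c1.[Cl-:6]`, the forecaster thought first of the ring nitrogen next to C7. In kind, the step is an attack by an anion on an aromatic carbon that carries a halogen. In the drawn reactants, O2 bears the negative charge and is bonded to C1 of the phenoxide, and Cl6 sits on C7 of the six-membered ring that holds one nitrogen. That ring is tied through sulfur to a fused ring system with an ethyl group. Two bonds change as drawn: C7-O2 forms and C7-Cl6 breaks. In the products, O2 links C1 to C7, and chloride stands apart with the negative charge.

That nitrogen, the forecaster reasoned, should draw electron density from C7 and should carry much of the negative charge. The forecaster judged it the one strong activating feature of the ring. The sulfanyl substituent and its chromone unit would give only limited help. The forecaster reasoned that chloride as leaving group and a single ring nitrogen would allow no deep addition intermediate. It concluded that the step should be concerted, with a single transition state. The forecaster judged phenoxide a delocalised, fairly soft and weak anionic nucleophile. It assumed that ion-dipole attraction between the partners would deepen the reference minimum. The barrier should therefore lie above that of a bare alkoxide and beneath that of a neutral nucleophile. For so weakly basic a phenoxide, the forecaster expected a transition state with the new bond largely formed. C7-O2 should stand clearly longer than the bond of a finished aryl ether. C7-Cl6 should be clearly stretched, since chloride departure was pictured as underway in the same concerted event.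

The origin of both geometries and energies is OrbMol v2, which is a neural network potential. Throughout, the zero is the partners' complex, with gas-phase electronic energy, where nothing else is named. The computation shows a barrier of 16.7 kcal/mol. The blind guess of 17.0 kcal/mol for the barrier came out 0.3 kcal/mol too high. The step as a whole comes with a reaction energy of -27.7 kcal/mol, from one end of the path to the other, the products lying together as one complex. The barrier is that of a single starting conformer.

Now the geometry. GFN2-xTB yielded charges and Wiberg bond orders. The ether linkage of the product has a C7-O2 length of 1.36 Å at the end of the path, and the saddle point shows C7-O2 at 1.80 Å in the transition state. The guess of 1.85 Å for C7-O2 ended up 0.05 Å too long. The same structure carries a C7-O2 bond order of 0.47. On the other side of the oxygen stands a C1-O2 bond order of 1.18. At the breaking bond, the transition state has a C7-Cl6 bond order of 0.88. The reactant has C7-Cl6 measuring 1.75 Å in the path's first minimum, and the computed saddle point has C7-Cl6 measuring 1.80 Å at the saddle. The forecast of 2.10 Å for C7-Cl6 ended up 0.30 Å too long. The potential imitates ωB97M-V in def2-TZVPD. To match DFT on similar steps, the energy of the saddle point was lowered by three tenths of a kcal/mol.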